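`CCO/[C:3]([CH3:9])=[CH:8]/[C:6](C)=[O:4]`

In the drawn reactant, C3 carries an ethoxy group and the methyl carbon C9, while C6 carries a second methyl group and the carbonyl oxygen O4, with C8 between C3 and C6: `CCO/[C:3]([CH3:9])=[CH:8]/[C:6](C)=[O:4]>>CCO[C:3](=[CH2:9])/[CH:8]=[C:6](/C)[OH:4]`. The H9-O4 bond forms and the H9-C9 bond breaks. C9-C3 and C8-C6 rise to double bonds, and C3-C8 and C6-O4 drop to single bonds. The step drawn here, read from left to right, is a [1,5] sigmatropic shift of hydrogen from a methyl group, cis to the carbonyl group, to the oxygen of an enone or enal, giving a dienol.

The forecaster reasoned that the ethoxy lone pair would donate into the enone and stabilize the reactant. In the product that conjugation should be much weaker. The product should also pay a keto-to-enol penalty, trading the C6-O4 double bond for the C8-C6 double bond and the H9-O4 bond. Conjugation in the dienol should recover part of that cost, but the forecaster judged the reactant to be the more stabilized side. The forecaster therefore expected a clearly uphill step. The forecaster judged the hydrogens of C9 to be only weakly acidified by the adjacent alkene. The migrating hydrogen should also need a nearly linear geometry in a folding chain. Losing the reactant's stabilization on the way should add a little to the climb.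

What follows is electronic energy at ωB97M-V/def2-TZVP on geometries from B3LYP-D3(BJ)/def2-SVP in the gas phase, with each barrier counted from the reactant at its lowest located minimum, wherever nothing else is named. Across the levels applied to one set of structures, keeping the structures of the saddle point and of the minima on both sides as B3LYP-D3(BJ)/def2-SVP gave them, the barrier in electronic energy above the reactant at its lowest located minimum in the gas phase is 28.0 kcal/mol at B3LYP-D3(BJ)/def2-SVP, 26.4 kcal/mol at PBE0-D3(BJ)/def2-SVP, 31.2 kcal/mol at ωB97X-D/6-311+G(d,p), 30.8 kcal/mol at ωB97X-D/def2-TZVP and 30.7 kcal/mol at ωB97M-V/def2-TZVP. The blind forecast of 36.0 kcal/mol for the barrier in electronic energy above the reactant at its lowest located minimum at ωB97M-V/def2-TZVP//B3LYP-D3(BJ)/def2-SVP in the gas phase came out 5.3 kcal/mol too high.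

A second count starts where the path itself begins, and it gives a barrier of 29.3 kcal/mol at ωB97M-V/def2-TZVP//B3LYP-D3(BJ)/def2-SVP in the gas phase, in electronic energy, above the minimum at the reactant end of the path.

Returning to the count from the lowest minimum, each level can be set against the one that supplied the geometries. From B3LYP-D3(BJ)/def2-SVP to PBE0-D3(BJ)/def2-SVP//B3LYP-D3(BJ)/def2-SVP the barrier, counted from the reactant at its lowest located minimum, falls by 1.6 kcal/mol; both barriers are in electronic energy in the gas phase. From B3LYP-D3(BJ)/def2-SVP to ωB97X-D/6-311+G(d,p)//B3LYP-D3(BJ)/def2-SVP the barrier, counted from the reactant at its lowest located minimum, rises by 3.2 kcal/mol; both barriers are in electronic energy in the gas phase. From B3LYP-D3(BJ)/def2-SVP to ωB97X-D/def2-TZVP//B3LYP-D3(BJ)/def2-SVP the barrier, counted from the reactant at its lowest located minimum, rises by 2.8 kcal/mol; both barriers are in electronic energy in the gas phase.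

The step closes with a 10.1 kcal/mol reaction energy at ωB97M-V/def2-TZVP//B3LYP-D3(BJ)/def2-SVP in the gas phase, in electronic energy, between the reactant and the product, each at its lowest located minimum. The blind forecast of 12.0 kcal/mol for the reaction energy in electronic energy between the reactant and the product, each at its lowest located minimum at ωB97M-V/def2-TZVP//B3LYP-D3(BJ)/def2-SVP in the gas phase came out 1.9 kcal/mol too high, which counts as a hit. The path has a 14.1 kcal/mol reaction energy at ωB97M-V/def2-TZVP//B3LYP-D3(BJ)/def2-SVP in the gas phase, in electronic energy, between the minima at the two ends of the path. Its geometries carry a 15.6 kcal/mol reaction energy at B3LYP-D3(BJ)/def2-SVP in the gas phase, in electronic energy, between the minima at the two ends of the path.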